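The bonds that have to be made and broken all carry atom labels in `C[C@@H:7](c1ncco1)[OH:9].C/[CH:4]=[N:3]/C>>C[C:7](c1ncco1)=[O:9].C[CH2:4][NH:3]C`. The step drawn here, read from left to right, is an uncatalysed transfer of two hydrogens from an alcohol to an imine. H7-C4 and H9-N3 are the two bonds to form; H7-C7 and O9-H9 are the two to break.

The alcohol, `C[C@H:7]([OH:9])c1ncco1`, is a secondary alcohol. C7 bears a methyl group, H7, the hydroxyl oxygen O9 with its hydrogen H9, and an oxazole ring, and these four different groups make C7 a stereocentre as drawn. The ring is five-membered, with one oxygen and one nitrogen, and C7 is attached at the ring carbon that lies between those two atoms. None of the ring atoms carries a label. In the imine, `C/[CH:4]=[N:3]/C`, C4 bears a methyl group and one hydrogen, N3 bears a methyl group and no hydrogen, and the two methyl groups are drawn trans across the double bond C4-N3. Both molecules are neutral as drawn, and neither has a formal charge on any atom.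

H7 passes from carbon to carbon, from C7 to C4. H9 passes from oxygen to nitrogen, from O9 to N3. The two atoms that give up hydrogen, C7 and O9, are bonded to each other, and so are the two atoms that take it up, C4 and N3. C7-O9 rises to a double bond, and C4-N3 drops to a single bond. What is new on the right is a ketone, `C[C:7](=[O:9])c1ncco1`, with its carbonyl at C7, and a secondary amine, `C[CH2:4][NH:3]C`, in which C4 is a methylene carbon bearing the former H7 and N3 bears the former H9. The ketone has no stereocentre.

In this class two molecules meet at the saddle point; level, geometries and harmonic frequencies: B3LYP-D3(BJ)/def2-SVP; ideal gases, 298.15 K, 1 atm each; barriers count from the separated molecules. From electronic to Gibbs free energy a barrier adds three changes: zero-point energy, thermal enthalpy, and entropy times minus the temperature. In electronic energy 18.4 kcal/mol, in free energy 29.3 kcal/mol: this reaction's correction comes to +10.9 kcal/mol. The entropy term alone comes to +13.2 kcal/mol: at the saddle point two molecules move as one unit, and free motion has turned into vibration. 76 reactions counted for the class: a median correction of +10.6 kcal/mol, four in five between +10.0 kcal/mol and +12.3 kcal/mol; here it lies inside that range. For a further reaction of the class: its electronic barrier plus 10.6 kcal/mol, margin 1.7 kcal/mol: enough in at least four of five counted reactions. This reaction's own sum, 29.0 kcal/mol, misses the computed 29.3 kcal/mol by 0.3 kcal/mol: inside the margin. On the same geometries the more reliable ωB97M-V/def2-TZVP gives this step an electronic barrier of 29.2 kcal/mol.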